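How far is the barrier of this step corrected, and what margin do I keep for a further step of its class?

Start with `CC([CH:1]=[O:7])[C:8](C)([OH:2])[CH2:6]C>>CC([CH:1]([OH:7])[CH2:6]C)[C:8](C)=[O:2]`: the bonds to be made are C1-C6 and O7-H2, and the bonds to be broken are C6-C8 and O2-H2. This step is classed by the bonds that change in it: a carbon-carbon bond forms, a hydrogen-oxygen bond forms, a carbon-carbon bond breaks, a hydrogen-oxygen bond breaks, a carbon-oxygen single bond becomes a double bond and a carbon-oxygen double bond becomes a single bond; the other members are steps that start from one molecule, taken from two public data sets and computed anew, that share this pattern. The class takes in which changing bonds share an atom and leaves out all else in a structure; in size the members go up to 10 non-hydrogen atoms.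

Now take the reactant, `C[CH2:6][C:8](C)([OH:2])C(C)[CH:1]=[O:7]`, atom by atom. C1 is an aldehyde carbon: it bears one hydrogen and a double bond to O7, and its third bond goes to a carbon that carries a methyl group and one hydrogen. That same carbon is bonded to C8 on its other side. C8 has four non-hydrogen neighbours: that carbon, a methyl group, the hydroxyl oxygen O2 and C6. O2 carries H2. C6 is the methylene carbon of the ethyl group on C8. In the same step, the ethyl group passes from C8 to C1 and H2 passes from O2 to O7. C1-O7 drops to a single bond, and C8-O2 rises to a double bond. At the saddle point the reacting atoms C1, C6, C8, O2, H2 and O7 form a ring of six atoms. What is new in the product, `C[CH2:6][CH:1]([OH:7])C(C)[C:8](C)=[O:2]`, lies at two carbons: C1 now bears the ethyl group, one hydrogen and a hydroxyl group, with O7 as its oxygen, and C8 is a ketone carbon with a methyl group and O2 as its carbonyl oxygen.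

Measured from the minimum at the reactant end of the path, the two barriers share one level, B3LYP-D3(BJ)/def2-SVP, which also gave geometries and harmonic frequencies; the gas counts as ideal, 1 atm, 298.15 K; in this class one molecule passes through the saddle point. The Gibbs free energy of activation is the electronic barrier plus the changes in zero-point energy and thermal enthalpy, plus the entropy term, which is minus the temperature times the change in entropy. In free energy the barrier of this step reads 56.6 kcal/mol, in electronic energy 59.2 kcal/mol: they differ by the correction, -2.6 kcal/mol. Among 162 steps of this class the correction runs from -4.0 kcal/mol to -1.5 kcal/mol in four cases of five, with -2.6 kcal/mol as its median; the step told here lies inside that range. The rule to carry over: electronic barrier less 2.6 kcal/mol gives the barrier in free energy, within 1.4 kcal/mol for at least four in five counted steps. On this step the rule predicts 56.6 kcal/mol, the calculation finds 56.6 kcal/mol, 0.0 kcal/mol away, inside the margin.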